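Six reacting atoms form the ring in which the bonds change, and they come from two molecules: `CC(=O)/[CH:9]=[CH:8]/[CH:7]=[CH2:3].C1COC([CH:2]=[O:5])O1>>CC(=O)[C@H:9]1[CH:8]=[CH:7][CH2:3][O:5][C@H:2]1C1OCCO1`. The step drawn here, read from left to right, is a hetero-Diels-Alder reaction of a diene with a heterodienophile. In `[CH2:3]=[CH:7]/[CH:8]=[CH:9]/C(C)=O` the chain C9, C8, C7, C3 carries two double bonds, C9-C8 and C7-C3, and C3 is a methylene end. A ketone carbonyl group stands on C9 and stays outside the ring. In `[O:5]=[CH:2]C1OCCO1` the double bond C2-O5 belongs to an aldehyde group, and its carbon C2 also bears a five-membered ring with two oxygen atoms. Comparing the two sides of the arrow, two bonds form: C9-C2 closes one side of the new ring and C3-O5 closes the other. C8-C7 rises to a double bond, and C9-C8, C7-C3 and C2-O5 each drop to a single bond. The product holds a six-membered ring with one oxygen atom. The transition state in the calculation is endo, with the ketone carbonyl group s-trans to the C9-C8 double bond.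

How high is the barrier to this step? From which starting point is it counted? How far does the number move with the level of theory, and how far with the medium?

Unless something else is named, an energy here is an electronic energy at ωB97M-V/def2-TZVP on geometries from B3LYP-D3(BJ)/def2-SVP in the gas phase and a barrier is counted from the separated molecules. For this saddle point the calculation gives a barrier of 21.4 kcal/mol at ωB97M-V/def2-TZVP//B3LYP-D3(BJ)/def2-SVP in the gas phase, in electronic energy, above the separated molecules.

The separated molecules are one starting point for the count, and the same saddle point also carries a barrier of 26.7 kcal/mol at ωB97M-V/def2-TZVP//B3LYP-D3(BJ)/def2-SVP in the gas phase, in electronic energy, above the complex of the two partners. The geometry's own level separates the two zeros as well: counted from the complex of the two partners the barrier in electronic energy at B3LYP-D3(BJ)/def2-SVP in the gas phase is 7.9 kcal/mol higher than counted from the separated molecules. Keep basis-set superposition in mind: with a double-zeta basis, partners that sit close use each other's basis functions, so the complex and the saddle point both come out a few kcal/mol too low relative to the separated molecules.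

Next the structures stay in place and only the level of theory changes. Keeping the structures of the saddle point and of the minima on both sides as B3LYP-D3(BJ)/def2-SVP gave them, the barrier in electronic energy above the separated molecules in the gas phase is 15.6 kcal/mol at B3LYP-D3(BJ)/def2-SVP, 19.3 kcal/mol at M06-2X/6-311+G(d,p), 21.0 kcal/mol at M06-2X/def2-TZVP, 22.1 kcal/mol at ωB97X-D/6-311+G(d,p) and 21.4 kcal/mol at ωB97M-V/def2-TZVP. Each of these values can also be read as a shift. In this form, with B3LYP-D3(BJ)/def2-SVP as the reference, M06-2X/6-311+G(d,p)//B3LYP-D3(BJ)/def2-SVP gives a barrier, counted from the separated molecules, that is 3.7 kcal/mol higher, in electronic energy in the gas phase, and with B3LYP-D3(BJ)/def2-SVP as the reference, M06-2X/def2-TZVP//B3LYP-D3(BJ)/def2-SVP gives a barrier, counted from the separated molecules, that is 5.4 kcal/mol higher, in electronic energy in the gas phase. In the same way, with B3LYP-D3(BJ)/def2-SVP as the reference, ωB97X-D/6-311+G(d,p)//B3LYP-D3(BJ)/def2-SVP gives a barrier, counted from the separated molecules, that is 6.5 kcal/mol higher, in electronic energy in the gas phase.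

The medium comes last. For acetonitrile, at B3LYP-D3(BJ)/def2-SVP, in electronic energy, a conductor-like polarizable continuum model of acetonitrile in place of the gas phase raises the barrier, counted from the separated molecules, by 1.9 kcal/mol, and at B3LYP-D3(BJ)/def2-SVP, in electronic energy, the SMD (solvation model based on density) continuum model of acetonitrile in place of the gas phase raises the barrier, counted from the separated molecules, by 1.9 kcal/mol. For toluene, at B3LYP-D3(BJ)/def2-SVP, in electronic energy, the SMD (solvation model based on density) continuum model of toluene in place of the gas phase raises the barrier, counted from the separated molecules, by 1.8 kcal/mol.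

Where does the step lead? The step shows a -17.4 kcal/mol reaction energy at B3LYP-D3(BJ)/def2-SVP in the gas phase, in electronic energy, between the minima at the two ends of the path. The step delivers a -20.7 kcal/mol reaction energy at ωB97M-V/def2-TZVP//B3LYP-D3(BJ)/def2-SVP in the gas phase, in electronic energy, between the minima at the two ends of the path.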